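`COC[C:7]#[N+:10][CH-:4][C:1]1=[C:6]([CH3:5])CCCC1>>COC/[CH:7]=[N:10]/[CH:4]=[C:1]1/CCCC[C:6]1=[CH2:5]`

`CC[C:7]#[N+:10][CH-:4][C:1]1=[C:6]([CH3:5])CCCC1>>CC/[CH:7]=[N:10]/[CH:4]=[C:1]1/CCCC[C:6]1=[CH2:5]`

Taken from left to right as drawn, each of the two reactions is a [1,6] shift of hydrogen from a methyl group, cis to the dipole on the far carbon of the vinyl group, to the nitrile carbon of a C-vinyl nitrile ylide, giving a 2-azatriene.

One group separates the two reactions: the methoxymethyl member has a methoxymethyl group on C7, and the ethyl member has an ethyl group there. The rest of the two drawings is the same, and one description serves for both.

On the left-hand side stands the nitrile ylide. N10 carries the plus charge and sits between C7, held by a triple bond, and C4, which carries the minus charge. C4 is attached to C1, a carbon of a six-membered ring, and C1 is double-bonded to its ring neighbour C6. C6 bears the methyl carbon C5, and H5 is one of the hydrogens on C5.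

On the right-hand side stands the neutral azatriene, with a methylene end on the ring. H5-C7 forms and H5-C5 breaks. C5-C6 rises to a double bond, C1-C4 rises to a double bond, and C6-C1 drops to a single bond. The triple bond at C7 is a double bond on the right, and both formal charges are gone.

The changed group stands directly on C7, an atom whose bonds change, on both sides: on the left C7 has no hydrogen, and on the right it bears the former H5 beside the group.

The structures of reactants and products were optimised once, at B3LYP-D3(BJ)/def2-SVP, and both levels use them; one definition serves both members: right-hand side less left-hand side, taken between the reactant and the product, each at its lowest located minimum; reaction energies are ranked with their signs, the more negative being the lower, and not ranked at 1.0 kcal/mol or less apart; the four reaction energies are electronic energies, computed for the gas phase.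

At M06-2X/def2-TZVP, -20.4 kcal/mol is computed as the reaction energy of the methoxymethyl member, -23.4 kcal/mol as that of the ethyl member; the two differ by 3.0 kcal/mol, with the ethyl member the lower.

The methoxymethyl member has a reaction energy of -22.5 kcal/mol at ωB97M-V/def2-TZVP, the ethyl member one of -25.3 kcal/mol: the ethyl member is lower in reaction energy by 2.8 kcal/mol.

On paper, the ethyl member's reaction forwards and the methoxymethyl member's backwards add up to an exchange, whose energy is the ethyl member's reaction energy less the methoxymethyl member's.

The methoxymethyl member's reaction energy shifts by -2.1 kcal/mol between M06-2X/def2-TZVP and ωB97M-V/def2-TZVP; the ethyl member's shifts by -1.9 kcal/mol; the difference was -3.0 kcal/mol and becomes -2.8 kcal/mol: a change of 0.2 kcal/mol.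

For this class the count runs over 123 pairs, which draw on 113 reactions: the median shift of a reaction energy is 1.0 kcal/mol in size, the median change of a difference 0.4 kcal/mol; eight in ten differences change by 0.6 kcal/mol or less; a lower member can be named at M06-2X/def2-TZVP in 85 pairs: at ωB97M-V/def2-TZVP the same member is lower in 70, the other in none, and the call is too close in 15; this pair was itself counted for the class.

If a pair is a new one of this class, take the difference at ωB97M-V/def2-TZVP to be its value at M06-2X/def2-TZVP: within 0.6 kcal/mol of that value eight times out of ten; in 70 of the 85 ranked pairs the lower member stays the same; for a single reaction energy the median shift is 1.0 kcal/mol: at least twice a difference's 0.4 kcal/mol; what is measured is the change of level, not the error of either level.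

Held against that rule, this pair's difference changes by 0.2 kcal/mol, within the rule's 0.6 kcal/mol; the ethyl member stays the lower member, at M06-2X/def2-TZVP and at ωB97M-V/def2-TZVP.

How often such an estimate holds was counted on some computed cases of the class; for further cases it may hold less often.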